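`CC(C)(C)[S@@:1](=[O:2])[S:5][CH2:9]c1ccc(F)cc1>>CC(C)(C)[S:1][OH:2].Fc1ccc([CH:9]=[S:5])cc1`

`CC(C)(C)[S@:1](=[O:2])[S:5][CH2:9]c1cc(F)cc(F)c1>>CC(C)(C)[S:1][OH:2].Fc1cc(F)cc([CH:9]=[S:5])c1`

The two reactions shown share their class: either one, taken from left to right as drawn, is a syn elimination of a thiosulfinate over five centres, giving a thiocarbonyl compound and a sulfenic acid.

The group on C9 is the one thing that changes between the two: a 4-fluorophenyl ring in the 4-fluorophenyl member, a 3,5-difluorophenyl ring in the 3,5-difluorophenyl member. On the left-hand side of each reaction stands one molecule, a chain running from a tert-butyl group through S1 and S5 to C9, with O2 double-bonded to S1 and H9 on C9. On the right-hand side stand two molecules. One is the sulfenic acid, with the tert-butyl group on S1, then O2, then H9, and it is the same molecule in both reactions. The other is the thiocarbonyl compound, with S5 double-bonded to C9, and this one carries the ring. The bond changes are the same in both reactions. H9-O2 forms. H9-C9 breaks, and S5-S1 breaks. C9-S5 rises to a double bond, and S1-O2 drops to a single bond. On both sides the changed ring is bonded straight to C9, an atom whose bonds change. The fluorine atoms sit further off, out on the ring: one para to C9 in the 4-fluorophenyl member, two meta to C9 in the 3,5-difluorophenyl member.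

A reaction energy is, for both members, the difference between the separate, relaxed molecules of the two sides, left-hand side subtracted from right-hand side; in the solvent model no structure is relaxed again: reactants and products stand as optimised in the gas phase; the reaction energies compared are electronic ones, from the single level B3LYP-D3(BJ)/def2-SVP; two reaction energies within 1.0 kcal/mol of each other are too close to call; otherwise the more negative one is named as the lower.

The reaction energies in the gas phase are 13.4 kcal/mol (the 4-fluorophenyl member) and 15.4 kcal/mol (the 3,5-difluorophenyl member): the 4-fluorophenyl member is lower in reaction energy by 2.0 kcal/mol.

In a conductor-like polarizable continuum model of toluene the 4-fluorophenyl member shows a reaction energy of 12.1 kcal/mol, the 3,5-difluorophenyl member one of 14.3 kcal/mol; the 4-fluorophenyl member's reaction energy is the lower of the two, by 2.2 kcal/mol.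

On paper, the 3,5-difluorophenyl member's reaction forwards and the 4-fluorophenyl member's backwards add up to an exchange, whose energy is the 3,5-difluorophenyl member's reaction energy less the 4-fluorophenyl member's.

From the gas phase to the conductor-like model of toluene, -1.3 kcal/mol is the shift of the 4-fluorophenyl member's reaction energy and -1.1 kcal/mol that of the 3,5-difluorophenyl member's: the difference goes from +2.0 kcal/mol to +2.2 kcal/mol, a change of 0.2 kcal/mol.

From 64 reactions of this class 82 pairs were formed and counted: one reaction energy shifts by 1.2 kcal/mol and a pair's difference by 0.2 kcal/mol (median sizes); in eight pairs out of ten the difference changes by 0.6 kcal/mol at most; of 65 pairs with a lower member in the gas phase, that member is still the lower in the conductor-like model of toluene in 62, the other one in none, and the call is too close in 3; the pairs counted for the class include this pair.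

Looking ahead to the next pair of this class, take the difference in the conductor-like model of toluene to be its value in the gas phase: within 0.6 kcal/mol of that value eight times out of ten; the lower member stays the lower in 62 of 65 pairs that can be ranked; single reaction energies are shifted at least twice as much, 1.2 kcal/mol against 0.2 kcal/mol in the median; whether the continuum model is right in itself, these counts do not say.

Held against that rule, this pair's difference changes by 0.2 kcal/mol, within the rule's 0.6 kcal/mol; the ranking is the same both times: the 4-fluorophenyl member lies lower in the gas phase and in the conductor-like model of toluene.

How often such an estimate holds was counted on some computed cases of the class; for further cases it may hold less often.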